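`C[C@H:2]1[S:1][CH:9]=[C:7]1Br>>C/[CH:2]=[C:7](\Br)[CH:9]=[S:1]`

`COc1ccc([C:7]2=[CH:9][S:1][C@@H:2]2C)cc1>>COc1ccc(/[C:7]([CH:9]=[S:1])=[CH:2]\C)cc1`

Taken from left to right as drawn, each of the two reactions is a four-electron ring opening of a 2H-thiete.

Both reactions share one core: a four-membered ring of S1, C2, C7 and C9, with a methyl group and a hydrogen on C2 and a hydrogen on C9. This ring stands on the left-hand side of the bromo member and of the 4-methoxyphenyl member, with a double bond between C9 and C7. On the right-hand side of each stands an open chain that runs from the methyl group through C2, C7 and C9 to S1. S1-C2 breaks, and the ring is open. C7-C2 rises to a double bond, S1-C9 rises to a double bond, and C9-C7 drops to a single bond. The one group that changes is the substituent on C7. In the bromo member it is a bromine atom. In the 4-methoxyphenyl member it is a benzene ring bound to C7 through one ring carbon, with a methoxy group on the ring carbon opposite. On both sides of each reaction this group stands directly on C7, an atom whose bonds change, and next to C2 and C9. The methoxy group lies further off.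

Lower means more negative or less positive, and a lower member is named only where the two differ by more than 1.0 kcal/mol; for both members the reaction energy is taken between the reactant and the product, each at its lowest located minimum, right-hand side less left-hand side; the four reaction energies are electronic energies, computed for the gas phase; the structures of reactants and products were optimised once, at B3LYP-D3(BJ)/def2-SVP, and both levels use them. The reaction energies at B3LYP-D3(BJ)/def2-SVP are -7.0 kcal/mol (the bromo member) and -4.3 kcal/mol (the 4-methoxyphenyl member); the bromo member's reaction energy is the lower of the two, by 2.7 kcal/mol. Taken at B3LYP-D3(BJ)/def2-TZVP, the reaction energy is -6.4 kcal/mol in the bromo member's case and -4.3 kcal/mol in the 4-methoxyphenyl member's: a difference of 2.1 kcal/mol, and the bromo member lies lower. The 4-methoxyphenyl member's reaction energy less the bromo member's equals the energy of an exchange on paper, in which the 4-methoxyphenyl member's reaction runs forwards and the bromo member's backwards. The shifts from B3LYP-D3(BJ)/def2-SVP to B3LYP-D3(BJ)/def2-TZVP are +0.6 kcal/mol (the bromo member) and 0.0 kcal/mol (the 4-methoxyphenyl member); the difference between the two changes by 0.6 kcal/mol, from +2.7 kcal/mol to +2.1 kcal/mol. The count for this class covers 120 pairs built from 97 reactions: the median shift of a reaction energy is 0.3 kcal/mol in size, the median change of a difference 0.5 kcal/mol; eight in ten differences change by 1.0 kcal/mol or less; a lower member can be named at B3LYP-D3(BJ)/def2-SVP in 87 pairs: at B3LYP-D3(BJ)/def2-TZVP the same member is lower in 84, the other in none, and the call is too close in 3; this pair is one of the pairs counted for the class. If a further pair from the class is to be judged, estimate the difference at B3LYP-D3(BJ)/def2-TZVP by the one at B3LYP-D3(BJ)/def2-SVP; eight times out of ten the two lie within 1.0 kcal/mol; the lower member stays the lower in 84 of 87 pairs that can be ranked; for a single reaction energy the median shift, 0.3 kcal/mol, is not above the 0.5 kcal/mol by which a difference changes; the accuracy of either level is not what these counts test. This pair's own difference changes by 0.6 kcal/mol between the two settings, within the rule's 1.0 kcal/mol; the ranking is the same both times: the bromo member lies lower at B3LYP-D3(BJ)/def2-SVP and at B3LYP-D3(BJ)/def2-TZVP.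

How often such an estimate holds was counted on some computed cases of the class; for further cases it may hold less often.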